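I start with the drawing: `O=[C:10]=[NH:8].C=[CH:1][CH:3]([OH:7])[NH:5]C>>C=[CH:1][C:10](=O)[NH2:8].C[NH:5][CH:3]=[O:7]`. C3 carries three groups that matter: the hydroxyl oxygen O7 with its hydrogen H7, the nitrogen N5 with its methyl group, and the vinyl group through C1. C10 sits between an oxygen and N8, with a double bond to each. N8 carries a hydrogen of its own.

I list the changes. Two bonds form, C10-C1 and N8-H7. Two break, C3-C1 and O7-H7. C3-O7 rises to a double bond. C10-N8 drops to a single bond. The vinyl group moves from C3 to C10, and H7 moves from O7 to N8. The atoms C10, C1, C3, O7, H7 and N8 make a ring of six.

Here is what a forecaster would make of these structures. The forecaster reasoned that H7 could start toward N8 early. It reasoned that charge gathering on O7 would push electrons through C3-C1 into the new C10-C1 bond. It expected N8-H7 to change before C10-C1. It expected a single event, with one transition state and no intermediate. The forecaster argued that C1 would be a poor attacker until C3-C1 had largely broken, so the transition state should sit near the middle of the path. It expected the cost of that cleavage to be only partly repaid by the proton transfer and the incipient carbonyl.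

Now the calculation. What follows is electronic energy at B3LYP-D3(BJ)/def2-SVP in the gas phase wherever nothing else is named, with each barrier counted from the complex of the two partners. By bond order is meant the Wiberg bond order in the IAO basis.

I follow the path from the reactant end. I keep my eye on C10-C1 and N8-H7. 2% into the stretch of the path in which the bonds change, the electronic energy at B3LYP-D3(BJ)/def2-SVP in the gas phase stands at 17.6 kcal/mol above the complex of the two partners; C10-C1 is 2.38 Å long (bond order 0.07), N8-H7 is 1.76 Å long (0.10), C3-C1 is 1.55 Å long (0.96), O7-H7 is 0.98 Å long (0.77).

I commit to the top of the climb. Where does the transition state lie? The transition state lies at 52% of the stretch of the path in which the bonds change. As to position, the blind forecast that the transition state would be central does not hold: judged by how far the bond changes have come, the transition state is early. How high is that point? In the calculation the climb comes to a barrier of 37.7 kcal/mol in electronic energy above the complex of the two partners at B3LYP-D3(BJ)/def2-SVP in the gas phase. Beside it stands a barrier of 47.1 kcal/mol in electronic energy above the complex of the two partners at ωB97M-V/def2-TZVP//B3LYP-D3(BJ)/def2-SVP in the gas phase. The blind forecast of 34.0 kcal/mol for the barrier in electronic energy above the complex of the two partners at B3LYP-D3(BJ)/def2-SVP in the gas phase was 3.7 kcal/mol too low.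

I turn to how the bonds move. Do they change together or one after the other? The blind forecast that the path would run in one stage holds: along the path the bonds change in one stage. Concerning the sequence, the forecast that N8-H7 would change before C10-C1 along the path does not hold: along the path C10-C1 changes before N8-H7. I check C10-C1. C10-C1 reaches half of its change at 46% of the stretch of the path in which the bonds change. And N8-H7? N8-H7 reaches half of its change at 70% of that stretch. What of O7-H7 beside N8-H7? Along the path O7-H7 and N8-H7 change together. What of C3-C1 beside C10-C1? Along the path C3-C1 lags behind C10-C1.

I go on along the path. I read C3-C1 and O7-H7 again. 75% into the stretch of the path in which the bonds change, the electronic energy at B3LYP-D3(BJ)/def2-SVP in the gas phase stands at 21.9 kcal/mol above the complex of the two partners; C10-C1 is 1.60 Å long (bond order 0.85), N8-H7 is 1.21 Å long (0.60), C3-C1 is 2.00 Å long (0.28), O7-H7 is 1.32 Å long (0.30). The point at 75% of that stretch is not the path's end: its energy stands 54.3 kcal/mol above the minimum at the product end of the path. The calculation gives a reaction energy of -32.4 kcal/mol in electronic energy between the minima at the two ends of the path at B3LYP-D3(BJ)/def2-SVP in the gas phase.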